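The forecaster thought first of what the drawn structures ask of the carbonyl carbon. The structures are these: `CC[C:8]1=[CH:9][C@@H:2](C)[C:4](=[O:1])[CH2:6]1>>CC[C:8](/[CH:9]=[CH:2]/C)=[CH2:6].[C-:4]#[O+:1]`. As drawn, from left to right, this step is a cheletropic loss of carbon monoxide from a cyclic ketone to a diene.

The reactant is a five-membered ring ketone. The ring runs from C4 through C2, C9, C8 and C6 back to C4. C4 carries the carbonyl oxygen O1, C2 bears a methyl group, C8 bears an ethyl group, and C6 is a methylene carbon. The bonds C2-C4 and C6-C4 both break, and C4 leaves with O1 as carbon monoxide. In the drawn diene, C2 and C9 share a double bond, C8 and C6 share another, and C9-C8 is the single bond between them.

What can be estimated from this drawing alone? The forecaster reasoned that the cost lay in cleaving two carbon-carbon single bonds. It reasoned that the strengthening of the carbon-oxygen bond would repay that cost only in part. It expected a geometrically demanding, nonlinear departure of the carbonyl fragment as well, and it guessed a figure for the barrier from these thoughts. To the forecaster, the two breaking bonds were unequal. The forecaster argued that a tertiary C2 bearing a methyl group should carry developing allylic radical character better than the methylene C6. It concluded that C2-C4 should be the longer of the two at the transition state, and it guessed a distance for each. The forecaster reasoned that both bonds must stretch before the diene and carbon monoxide could separate, and that both should stay partly bonded at the top of the climb. It concluded that the transition state should be central.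

Each of these claims can be tested on its own, and the energy can wait until the geometry is settled. What has to be known before anything else is the shape of the path. Along the path the bonds change in one stage, and the calculation finds a single imaginary frequency of 477i cm-1.

What are the two distances to begin with? The optimised ring has a C2-C4 distance of 1.54 Å at the reactant end of the path and a C6-C4 distance of 1.53 Å.

What do they reach at the top of the climb? For the bond to the methyl-bearing carbon, the calculation reports a C2-C4 distance of 2.15 Å at the transition state; the forecast of 2.25 Å for C2-C4 was 0.10 Å too long, which counts as a hit. Turning to the methylene carbon, the optimised structure has a C6-C4 distance of 2.10 Å, and the forecast of 2.05 Å for C6-C4 was 0.05 Å too short, which counts as a hit.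

Which of the two is the longer? C2-C4 at the transition state, 2.15 Å, is longer than C6-C4, 2.10 Å.

How is the stretching shared out in the motion that crosses the barrier? Of the stretching of the two breaking bonds in the imaginary mode, C2-C4 makes up 43%.

Lengths are one measure, and the bonding that remains is another. By bond order is meant the Wiberg bond order in the IAO basis, by charge the IAO charge, at B3LYP-D3(BJ)/def2-SVP. The bond order of C2-C4 at the transition state, 0.38, and that of C6-C4, 0.42, are about the same.

What of the carbon framework that stays behind? The remaining ring bonds show a bond order of 1.40 for C2-C9 at the transition state, a bond order of 1.38 for C8-C6 and a bond order of 1.40 for C9-C8.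

And the departing carbonyl group? Its carbon-oxygen link shows a bond order of 2.24 for C4-O1.

The atom that leaves deserves one more question: what happens to its charge? The calculation sets 0.39 e on C4 at the reactant end of the path beside 0.20 e on C4 at the transition state.

How far along, then, are the two breaking bonds? C2-C4 stands at 60% of its change in bond order, and C6-C4 stands at 57% of its change in bond order. The two breaking bonds have made 58% of their change in bond order on average. C2-C4 and C6-C4 are about equally far along at the transition state, with a synchronicity of 0.98 at the transition state. The blind forecast that the transition state would be central holds: the transition state is central.

That leaves the question of cost, and a cost means nothing until its terms are fixed. Unless something else is named, an energy here is an electronic energy at ωB97M-V/def2-TZVP on geometries from B3LYP-D3(BJ)/def2-SVP in the gas phase, and a barrier is counted from the reactant at its lowest located minimum.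

What does the complete fragmentation cost? For that change the calculation returns a reaction energy in electronic energy between the separate, relaxed molecules of the two sides at ωB97M-V/def2-TZVP//B3LYP-D3(BJ)/def2-SVP in the gas phase that comes to 24.3 kcal/mol.

What does a surrounding continuum do to the climb? Going from the gas phase to the SMD (solvation model based on density) continuum model of toluene at B3LYP-D3(BJ)/def2-SVP, in electronic energy, raises the barrier, counted from the reactant at its lowest located minimum, by 2.7 kcal/mol. Going from the gas phase to the SMD (solvation model based on density) continuum model of acetonitrile at B3LYP-D3(BJ)/def2-SVP, in electronic energy, raises the barrier, counted from the reactant at its lowest located minimum, by 3.5 kcal/mol.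

Finally, how high is the barrier itself, and how much hangs on the choice of method? Keeping the structures of the saddle point and of the minima on both sides as B3LYP-D3(BJ)/def2-SVP gave them, the barrier in electronic energy above the reactant at its lowest located minimum in the gas phase is 52.8 kcal/mol at B3LYP-D3(BJ)/def2-SVP, 51.0 kcal/mol at B3LYP/6-31G(d), 56.1 kcal/mol at PBE0-D3(BJ)/def2-TZVP, 57.9 kcal/mol at ωB97X-D/6-311+G(d,p) and 55.6 kcal/mol at ωB97M-V/def2-TZVP. The blind forecast of 48.0 kcal/mol for the barrier in electronic energy above the reactant at its lowest located minimum at ωB97M-V/def2-TZVP//B3LYP-D3(BJ)/def2-SVP in the gas phase was 7.6 kcal/mol too low.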